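`C[S@:6](=O)[O:7][CH2:2][C:4](c1cccc([N+](=O)[O-])c1)=[CH2:1]`

Look for two bonds, C1-S6 to make and C2-O7 to break, in the reaction as drawn: `C[S@:6](=O)[O:7][CH2:2][C:4](c1cccc([N+](=O)[O-])c1)=[CH2:1]>>C[S@@:6](=O)([CH2:1][C:4](c1cccc([N+](=O)[O-])c1)=[CH2:2])=[O:7]`.

The step drawn here, read from left to right, is a [2,3] rearrangement of an allyl sulfinate to an allyl sulfone.

What is the starting molecule? It is a sulfinate with a methyl group on sulfur. S6 carries that methyl group, one doubly bonded oxygen and O7, and the drawing gives it a defined configuration. O7 joins S6 by a single bond to C2, a methylene carbon. C2 is bonded to C4, and C4 carries a double bond to C1, a terminal methylene carbon. What else sits at C4? A phenyl ring, with a nitro group in the meta position relative to C4.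

Now take the changes one by one. C1-S6 forms and C2-O7 breaks. C1-C4 drops to a single bond, C4-C2 rises to a double bond, and O7-S6 rises to a double bond. At the saddle point the reacting atoms S6, O7, C2, C4 and C1 form a ring of five atoms.

What is new in the product? S6 is now the sulfur of a sulfone, with two doubly bonded oxygens and the new bond to C1. C2 is now the terminal methylene carbon of the double bond.

Both barriers count from the reactant at its lowest located minimum, at B3LYP-D3(BJ)/def2-SVP in the gas phase, with geometries and harmonic frequencies of that level; in this class one molecule passes through the saddle point.

Vibrations keep half a quantum each even at absolute zero: the zero-point energy; its change on the way to the saddle point goes into the barrier.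

The electronic barrier of this step, 36.5 kcal/mol, becomes 35.2 kcal/mol with zero-point energy: the correction amounts to -1.3 kcal/mol.

The class is counted over 48 steps: their median correction is -1.1 kcal/mol, and four in five of them fall between -1.4 kcal/mol and -0.9 kcal/mol; the step told here lies inside that range.

To estimate a further step of this class, take 1.1 kcal/mol off its electronic barrier and expect to be within 0.3 kcal/mol, as for at least four in five counted steps.

On this step the rule predicts 35.4 kcal/mol, the calculation finds 35.2 kcal/mol, 0.2 kcal/mol away, inside the margin.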